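What actually happens, bond by bond, when these two molecules react: `CC(=O)[C:7](C)=[N+:9]=[N-:4].FC(F)(F)[C:3]#[N:5]>>CC(=O)[C@@:7]1(C)[N:9]=[N:4][N:5]=[C:3]1C(F)(F)F`?

Let us start with the frontier orbitals, and with names for the two molecules: partner A is `CC(=O)[C:7](C)=[N+:9]=[N-:4]`, which bears N4, C7 and N9, and partner B is `[N:5]#[C:3]C(F)(F)F`, which bears C3 and N5. For the molecule with the diazo unit, the calculation places the HOMO of partner A at -6.5 eV at B3LYP-D3(BJ)/def2-SVP and the LUMO of partner A at -2.0 eV at B3LYP-D3(BJ)/def2-SVP. Its companion has the HOMO of partner B at -10.7 eV at B3LYP-D3(BJ)/def2-SVP and the LUMO of partner B at -0.9 eV at B3LYP-D3(BJ)/def2-SVP. Which filled orbital and which empty orbital make the closer pair? The gap from the HOMO of partner A to the LUMO of partner B at B3LYP-D3(BJ)/def2-SVP, 5.5 eV, is smaller than the gap from the HOMO of partner B to the LUMO of partner A at B3LYP-D3(BJ)/def2-SVP, 8.7 eV.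

The step drawn here, read from left to right, is a 1,3-dipolar cycloaddition of a diazo compound to a cyano group.

Now read the drawing. C7 carries a methyl group and an acetyl group and is bonded to N9, which is bonded in turn to the end nitrogen N4. C3 carries the trifluoromethyl group and is triply bonded to N5. Two bonds form, C7-C3 and N4-N5, so a ring of five atoms closes through C7, N9, N4, N5 and C3. In the drawn product, C7-N9 drops to a single bond, and C3-N5 goes from triple to double.

That leaves several open questions. How long are the new bonds at the saddle point? Which of them has come further? Does charge pass between the partners? Where does this point lie on the way to the product?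

Take the distances. The optimised structure has 1.99 Å for C7-C3 and 2.24 Å for N4-N5 at the transition state. The finished ring has a C7-C3 distance of 1.50 Å at the product end of the path and an N4-N5 distance of 1.45 Å.

For the progress of each bond we need one convention: bond orders are Wiberg bond orders in the IAO basis and charges are IAO charges, at B3LYP-D3(BJ)/def2-SVP. The saddle point carries a C7-C3 bond order of 0.45 at the transition state and an N4-N5 bond order of 0.29. At the transition state, C7-C3 is further along than N4-N5. In terms of the path to the product, C7-C3 has covered 45% of the way to its product bond order at the transition state, and N4-N5 has covered 28% of the way to its product bond order.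

What about the bonds inside each partner? Here the structure has a C7-N9 bond order of 1.14, a C3-N5 bond order of 2.45 and an N9-N4 bond order of 2.37.

Next comes the charge. Partner A has given up 0.25 e of charge at the transition state, and partner B has taken up 0.25 e of charge at the transition state.

Where, then, does the saddle point lie? The two forming bonds have made 37% of their change in bond order on average at the transition state, and this is an early transition state. As for the shape of the whole path, the path has a single stage.

Only now do we ask how high the climb is and where the step ends. The setting, unless another is named: electronic energy, ωB97M-V/def2-TZVP//B3LYP-D3(BJ)/def2-SVP, the gas phase, with a barrier measured from the complex of the two partners. The calculation gives a 19.9 kcal/mol barrier above the complex of the two partners, in electronic energy at ωB97M-V/def2-TZVP//B3LYP-D3(BJ)/def2-SVP in the gas phase. The step closes with a -10.7 kcal/mol reaction energy between the minima at the two ends of the path, in electronic energy at ωB97M-V/def2-TZVP//B3LYP-D3(BJ)/def2-SVP in the gas phase.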